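I start with the drawing: `c1ccc([N-:4][N+:2]#[CH:3])cc1.C[C:7]#[CH:9]>>C[c:7]1[n:4](-c2ccccc2)[n:2][cH:3][cH:9]1`. The molecule `[CH:3]#[N+:2][N-:4]c1ccccc1` brings a chain of three atoms, C3, N2 and N4. C3 is a carbon end with one hydrogen. N2 carries the positive charge, N4 carries the negative charge and the phenyl ring. The alkyne `[CH:9]#[C:7]C` brings C7 and C9. C9 carries a hydrogen and C7 carries the methyl group. Two bonds form: C3-C9 and N4-C7. The product has a ring of five atoms, with the phenyl ring on N4.

Now the one change. The second member has the hydroxymethyl group on C7, and its alkyne is `C#CCO`. I place the change exactly: the group stands on an atom that gains a bond. Its oxygen sits one saturated carbon further out.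

The forecaster reasoned that the oxygen would make the hydroxymethyl group pull slightly harder on the alkyne than the methyl group. It reasoned that a weak hydroxyl contact to N4 or N2 should add stabilisation at the transition state. The forecaster expected the hydroxymethyl member to have the lower barrier. It expected the saturated carbon between the oxygen and C7 to damp the gap.

Unless something else is named, an energy here is an electronic energy at ωB97M-V/def2-TZVP on geometries from B3LYP-D3(BJ)/def2-SVP in the gas phase and a barrier is counted from the separated molecules. The blind forecast that the hydroxymethyl member would have the lower barrier holds: the barrier in electronic energy above the separated molecules at ωB97M-V/def2-TZVP//B3LYP-D3(BJ)/def2-SVP in the gas phase for the methyl member, 8.7 kcal/mol, is higher than that for the hydroxymethyl member, 4.2 kcal/mol. The blind forecast of 1.3 kcal/mol for the gap by which the hydroxymethyl member would lie below the other, both barriers taken in electronic energy above the separated molecules at ωB97M-V/def2-TZVP//B3LYP-D3(BJ)/def2-SVP in the gas phase, came out 3.2 kcal/mol too small. Going from the methyl member to the hydroxymethyl member, the barrier in electronic energy above the separated molecules at ωB97M-V/def2-TZVP//B3LYP-D3(BJ)/def2-SVP in the gas phase of the hydroxymethyl member lies 4.5 kcal/mol below that of the methyl member.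

I take that gap to the saddle points now. Charges are IAO charges and bond orders are Wiberg bond orders in the IAO basis, at B3LYP-D3(BJ)/def2-SVP. The group stands on C7. I ask about N4-C7 now, then C3-C9, then the charges on the atoms around them. The two members are about the same in the share of its change in bond order that C3-C9 has made, the share of its change in bond order that N4-C7 has made, the charge on N4, the charge on C9 and the charge on C7, all at the transition state. Where do the two saddle points stand on the path? The transition state is early in both members.

One reacting atom remains, C3, the carbon end that bonds to C9. The charge on C3 at the transition state of the hydroxymethyl member, -0.09 e, is more positive than that at the transition state of the methyl member, -0.12 e.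

I move on to where the step ends, at `Cc1ccnn1-c1ccccc1` and `OCc1ccnn1-c1ccccc1`. The reaction energy in electronic energy between the separate, relaxed molecules of the two sides at ωB97M-V/def2-TZVP//B3LYP-D3(BJ)/def2-SVP in the gas phase for the hydroxymethyl member, -112.1 kcal/mol, is lower than that for the methyl member, -108.7 kcal/mol.

One check remains on these two members, with the energies taken on the geometries' own footing: the barrier in electronic energy above the separated molecules at B3LYP-D3(BJ)/def2-SVP in the gas phase for the hydroxymethyl member, -3.0 kcal/mol, is lower than that for the methyl member, 5.0 kcal/mol.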